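For the step `c1ccc2CC(Cc2c1)C(=O)NC[CH:1][NH2:3].[CH:2](C(OC)=O)=[CH2:9]>>C1c2c(CC1C(=O)NC[C@@H:1]([CH2:9][CH:2]C(=O)OC)[NH2:3])cccc2`, what is the barrier, and how long is C1-C9 at the saddle?

The forecaster's first thought was that the amino group on C1 would donate its lone pair into the singly occupied orbital. That donation should raise the orbital's energy and make the radical strongly nucleophilic. The forecaster judged the acrylate electron-poor, with a low-lying acceptor orbital at C9. A polar match should therefore be very favourable, and charge should flow from the radical to the alkene at the saddle point. The forecaster expected attack at the methylene terminus C9 to place the new radical at C2, where it would be delocalised onto the carbonyl. The chain on C1 should slightly reduce the nucleophilicity through the inductive pull of the amide nitrogen. A new carbon-carbon sigma bond at the expense of a pi bond should make the step strongly exothermic. The forecaster inferred an early transition state from that driving force, with the forming C1-C9 bond long. The forecaster assumed that the reactant pair would be stabilised by dispersion and by weak contacts of the amide or amino hydrogens with the ester carbonyl. Some of that contact should be reorganised at the transition state. The amino radical should also lose some of its planar delocalisation, and the tightening of soft modes should add a small entropic penalty. The forecaster concluded that these costs would add to the electronic barrier.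

The drawing shows an addition of a carbon radical to an alkene with an acceptor group.

As drawn, C1-C9 forms and C9-C2 drops to a single bond, which places the radical centre on C2.

For the energies, the measure is gas-phase free energy (298 K, 1 atm, low modes after Grimme), from the partners' complex.

The neural network potential OrbMol v2 produced both energies and geometries.

The climb for this addition comes out as a barrier that comes to 5.2 kcal/mol. The start is one located arrangement of the partners, in one conformer, which need not be the lowest.

The blind forecast of 7.0 kcal/mol for the barrier came out 1.8 kcal/mol too high.

Next comes the balance of the step, with a reaction energy that comes to -14.1 kcal/mol between the minima at either end.

Now the geometry. The alkene bond of the acrylate shows C9-C2 at 1.33 Å at the reactant end of the path, a C9-C2 distance of 1.35 Å at the transition state and a C9-C2 distance of 1.48 Å at the path's end. On the amine side of the radical carbon, the calculation returns N3-C1 at 1.38 Å in the path's first minimum, an N3-C1 distance of 1.36 Å at the saddle and an N3-C1 distance of 1.45 Å at the product end of the path. The new bond in the product has C1-C9 measuring 1.55 Å at the end of the path. The length that the question asks for is a C1-C9 distance of 2.38 Å at the transition state.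

The forecast of 2.35 Å for C1-C9 lay 0.03 Å too short. The potential was fitted to ωB97M-V/def2-TZVPD.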